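`C1CC1[C@H:9]([CH2:7][CH:5]=[CH2:2])[CH:3]=[CH2:4]`

Two sigma bonds define this step: C2-C4 forms and C7-C9 breaks. In the reactant `C1CC1[C@H:9]([CH2:7][CH:5]=[CH2:2])[CH:3]=[CH2:4]`, C9 carries the cyclopropyl group, the vinyl group made of C3 and C4, and the allyl group made of C7, C5 and C2. The two terminal methylene carbons, C2 and C4, are the ends of a chain of six carbons that runs through C5, C7, C9 and C3. Joining these ends while the central link is cut moves both double bonds along the chain. C2-C5 drops to a single bond and C3-C4 drops to a single bond, whereas C5-C7 rises to a double bond and C9-C3 rises to a double bond. The product is `C1CC1/[CH:9]=[CH:3]/[CH2:4][CH2:2][CH:5]=[CH2:7]`, in which the cyclopropyl group stands on a carbon of the inner double bond; the three-membered ring itself is untouched on both sides. At the saddle point the six reacting atoms form a ring, and its shape is a boat.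

The saddle point and the minima on both sides were optimised at B3LYP-D3(BJ)/def2-SVP; the other levels enter as single points on these geometries. How high is the barrier of this step, and by how much does the number move when the level is changed? Does the reaction energy move as well?

A convention comes before any energy: what follows is electronic energy at B3LYP-D3(BJ)/def2-SVP in the gas phase wherever nothing else is named, with each barrier counted from the reactant at its lowest located minimum. The shifts come next, one level at a time. According to the calculation, set against B3LYP-D3(BJ)/def2-SVP, PBE0-D3(BJ)/def2-TZVP//B3LYP-D3(BJ)/def2-SVP raises the barrier, counted from the reactant at its lowest located minimum, by 2.4 kcal/mol, both in electronic energy in the gas phase. For the third level the calculation gives a shift of its own: set against B3LYP-D3(BJ)/def2-SVP, ωB97X-D/def2-TZVP//B3LYP-D3(BJ)/def2-SVP raises the barrier, counted from the reactant at its lowest located minimum, by 8.1 kcal/mol, both in electronic energy in the gas phase.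

The barriers themselves stand in the same order of levels: on the geometries optimised at B3LYP-D3(BJ)/def2-SVP, the saddle point's and those of the minima on both sides, the barrier in electronic energy above the reactant at its lowest located minimum in the gas phase comes to 38.0 kcal/mol at B3LYP-D3(BJ)/def2-SVP, 40.4 kcal/mol at PBE0-D3(BJ)/def2-TZVP and 46.2 kcal/mol at ωB97X-D/def2-TZVP.

The energy of the product side relative to the reactant side is the remaining question. The calculation gives a reaction energy in electronic energy between the separate, relaxed molecules of the two sides at B3LYP-D3(BJ)/def2-SVP in the gas phase that comes to -3.0 kcal/mol. On the same geometries it gives a reaction energy in electronic energy between the separate, relaxed molecules of the two sides at PBE0-D3(BJ)/def2-TZVP//B3LYP-D3(BJ)/def2-SVP in the gas phase that comes to -3.1 kcal/mol. The third level yields a reaction energy in electronic energy between the separate, relaxed molecules of the two sides at ωB97X-D/def2-TZVP//B3LYP-D3(BJ)/def2-SVP in the gas phase that comes to -2.2 kcal/mol.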